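`Clc1ccc([C:3]#[CH:6])cc1.C[S:7][OH:4]`

Two bonds have to be made, C6-H4 and C3-S7, and one has to be broken, O4-H4, in the reaction as drawn: `Clc1ccc([C:3]#[CH:6])cc1.C[S:7][OH:4]>>C[S@@:7]([C:3](c1ccc(Cl)cc1)=[CH2:6])=[O:4]`. The step drawn here, read from left to right, is a syn addition of a sulfenic acid to an alkyne over five centres, giving the vinyl sulfoxide. The alkyne is `[CH:6]#[C:3]c1ccc(Cl)cc1`, with a terminal triple bond: C6 is the end carbon and carries one hydrogen, while C3 is the inner carbon and carries a para-chlorophenyl ring. The sulfenic acid is `C[S:7][OH:4]`, in which S7 bears a methyl group and O4, and O4 bears H4. The hydrogen H4 passes from O4 to C6, and S7 attaches to C3, the ring-bearing carbon. The C6-C3 triple bond of the alkyne is drawn as a double bond in the product. In the vinyl sulfoxide `[CH2:6]=[C:3](c1ccc(Cl)cc1)[S@:7](C)=[O:4]`, C6 is a methylene end holding the former H4 and its original hydrogen, C3 holds the ring and S7, and S7 holds the methyl group, C3 and a double bond to O4, with its configuration drawn as a defined stereocentre. Electronic energies in the gas phase, barriers from the separated molecules; both levels on geometries from B3LYP-D3(BJ)/def2-SVP. This step's barrier is 6.3 kcal/mol at B3LYP-D3(BJ)/def2-SVP and 7.9 kcal/mol at B3LYP-D3(BJ)/def2-TZVP: it moves by +1.6 kcal/mol. In its class the 338 steps computed alike have a median move of +1.7 kcal/mol; the middle eight tenths reach from +1.2 kcal/mol to +2.8 kcal/mol: this step lies inside that span. The B3LYP-D3(BJ)/def2-TZVP barrier of a next step computed alike is estimated from its B3LYP-D3(BJ)/def2-SVP barrier by adding the class's median, and 1.1 kcal/mol is the allowance: the sum lay that near in eight of ten or more of the steps counted. This step's own barriers, 6.3 kcal/mol at B3LYP-D3(BJ)/def2-SVP and 7.9 kcal/mol at B3LYP-D3(BJ)/def2-TZVP, differ by 1.6 kcal/mol; after the median is added the sum, 8.0 kcal/mol, stands 0.1 kcal/mol away, within the allowance. The 338 steps counted include this step.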